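How far does the barrier of this step move between two kinds of calculation, and what do I allow for on a next step of its class?

Start with the groups around the reacting atoms in the reaction as drawn: `C/[N:8]=[C:1](\C)[O:6][C:5](=O)c1ccncc1>>C[N:8]([C:1](C)=[O:6])[C:5](=O)c1ccncc1`. The step drawn here, read from left to right, is a Mumm rearrangement.

In the reactant, `C/[N:8]=[C:1](\C)[O:6][C:5](=O)c1ccncc1`, N8 carries a methyl group and is joined by a double bond to C1. C1 carries a second methyl group and, as its third neighbour, O6. On its other side, O6 is bonded to C5, a carbonyl carbon. C5 holds a doubly bonded oxygen of its own, which carries no label, and it is attached directly to a pyridine ring. The pyridine ring has six members, five carbons and one nitrogen, and that nitrogen stands opposite the carbon that bears the carbonyl group. N8 and C5 are not bonded in the reactant: three bonds, N8-C1, C1-O6 and O6-C5, separate them. Neither side of the reaction carries a formal charge.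

Between the two structures, one bond forms and one breaks. The new bond is N8-C5, and O6-C5 breaks. C1-O6 rises to a double bond, and C1-N8 drops to a single bond. C5 keeps its carbonyl oxygen and its pyridine ring. In the product, `C[C:1](=[O:6])[N:8](C)[C:5](=O)c1ccncc1`, N8 has three single bonds, to its methyl group, to C1 and to C5, and O6 is now the carbonyl oxygen of C1, so one nitrogen bears two acyl groups.

Geometries from B3LYP-D3(BJ)/def2-SVP; on them electronic energies in the gas phase, barriers from the reactant at its lowest located minimum. -1.1 kcal/mol: by so much this step's barrier moves from B3LYP/def2-SVP, 21.3 kcal/mol, to B3LYP-D3(BJ)/def2-SVP, 20.2 kcal/mol. In its class, 51 steps computed alike, the same change comes to -0.9 kcal/mol in the median and to between -1.8 kcal/mol and +0.3 kcal/mol in eight of ten: this step lies inside that span. The barrier at B3LYP/def2-SVP with the class's median added came within 1.2 kcal/mol of the barrier at B3LYP-D3(BJ)/def2-SVP in eight of ten or more of these steps: allow for as much on a next step of the class. For this step too the sum came within the allowance: 20.4 kcal/mol, 0.2 kcal/mol from its barrier at B3LYP-D3(BJ)/def2-SVP; without the median added the miss is 1.1 kcal/mol; this step is itself among the 51 steps counted.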